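The reactant end of the path holds the two structures on the left of the arrow in `[CH2:5]=[N+:1]=[N-:9].C[C:4](C(=O)C(F)(F)F)=[CH2:2]>>C[C@:4]1(C(=O)C(F)(F)F)[N:9]=[N:1][CH2:5][CH2:2]1`. The step drawn here, read from left to right, is a 1,3-dipolar cycloaddition of a diazo compound to an alkene. The diazo compound is a chain of three atoms: the methylene carbon C5, the central nitrogen N1 and the terminal nitrogen N9. In the alkene, the methylene end C2 is doubly bonded to C4, and C4 bears a methyl group and a carbonyl group whose carbon carries a trifluoromethyl group. Comparing the labels across the arrow, two bonds form: C5-C2 joins the two carbon ends, and N9-C4 joins the terminal nitrogen to the substituted alkene carbon. C5-N1 drops to a single bond, and C2-C4 drops to a single bond. The product is thus a five-membered ring of C4, N9, N1, C5 and C2, with the methyl and carbonyl groups both on C4.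

Throughout, bond orders are Wiberg bond orders in the IAO basis. Four things stay open: where the transition state lies, how high it stands, how far the new bonds have come there, and whether they change together or one after the other. For the path, energies are given in electronic energy at B3LYP-D3(BJ)/def2-SVP in the gas phase and a barrier is counted from the complex of the two partners, unless something else is named.

The pairs to look at are C5 with C2 and N9 with C4. 3% into the stretch of the path in which the bonds change, the electronic energy at B3LYP-D3(BJ)/def2-SVP in the gas phase stands at 3.8 kcal/mol above the complex of the two partners; C5-C2 is 2.59 Å long (bond order 0.10), N9-C4 is 2.78 Å long (0.04). Where does the transition state lie? The transition state lies at 31% of the stretch of the path in which the bonds change. In the transition state the reacting atoms form a ring of five atoms, and the geometry is s-trans: the carbonyl group on C4 has its oxygen on the side of its bond to C4 away from the double bond C2-C4. How high does it stand? The computed profile has a barrier of 9.3 kcal/mol above the complex of the two partners, in electronic energy at B3LYP-D3(BJ)/def2-SVP in the gas phase. Beside it stands a barrier of 12.1 kcal/mol above the complex of the two partners, in electronic energy at ωB97M-V/def2-TZVP//B3LYP-D3(BJ)/def2-SVP in the gas phase. How far have the two forming bonds come at that point? The two forming bonds have made 29% of their change in bond order at the transition state, on average: by that measure (under 40% early, over 60% late) it is early; where it lies on the way, in per cent of the stretch, is another measure. Which of C5-C2 and N9-C4 has come further there? At the transition state, N9-C4 is less advanced than C5-C2.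

Do C5-C2 and N9-C4 change together or one after the other? Along the path N9-C4 lags behind C5-C2. C5-C2 has made half of its change by 36% of the stretch of the path in which the bonds change, and N9-C4 has made half of its change by 65% of that stretch. The path runs in one stage.

Toward the close of the stretch, C5, C2, N9 and C4 are again the atoms to look at. 99% into the stretch of the path in which the bonds change, the electronic energy at B3LYP-D3(BJ)/def2-SVP in the gas phase stands at 21.2 kcal/mol below the complex of the two partners; C5-C2 is 1.55 Å long (bond order 0.98), N9-C4 is 1.66 Å long (0.83). At 99% of that stretch the path is not yet at its end: the energy there lies 2.7 kcal/mol above the minimum at the product end of the path. The calculation gives a -23.9 kcal/mol reaction energy between the minima at the two ends of the path, in electronic energy at B3LYP-D3(BJ)/def2-SVP in the gas phase. B3LYP-D3(BJ)/def2-SVP puts this step's reaction energy too high: on the same geometries ωB97M-V/def2-TZVP gives -31.0 kcal/mol.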